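Note to self, groups at the reacting atoms, read straight off `COC(=O)[C:4](/[CH:1]=[N:9]/C1OCCO1)=[N+:2]=[N-:7]>>COC(=O)[c:4]1[cH:1][n:9](C2OCCO2)[n:7][n:2]1`: C4 carries the methyl ester and the diazo unit, with N2 as the inner nitrogen and N7 as the terminal one, and C4 is also bonded to C1. C1 is a CH, double-bonded to the imine nitrogen N9. N9 carries a five-membered ring with two oxygens, attached through the ring carbon that stands between those oxygens. As drawn, from left to right, this step is a ring closure of an alpha-diazoimine to a 1,2,3-triazole.

Left side, `COC(=O)[C:4](/[CH:1]=[N:9]/C1OCCO1)=[N+:2]=[N-:7]`: the reacting atoms form an open chain, N7, N2, C4, C1, N9, with a plus charge drawn on N2 and a minus charge on N7. Right side, `COC(=O)[c:4]1[cH:1][n:9](C2OCCO2)[n:7][n:2]1`: those same five atoms make up a five-membered ring, with no formal charges. One bond forms, N9-N7, joining the terminal nitrogen to the imine nitrogen and closing the ring. No bond breaks. With the ring drawn in localised double bonds, C1-C4 rises to a double bond, and N9-C1 and C4-N2 each drop to a single bond. N9 has two bonded neighbours on the left and three on the right: C1, N7 and the carbon of the oxygen ring. N7 goes from one neighbour, N2, to two.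

Each reaction energy is taken between the reactant and the product, each at its lowest located minimum; the comparison is of electronic energies in the gas phase; only the level of the energy changes: the geometries are those of B3LYP-D3(BJ)/def2-SVP. For this step the calculation gives a reaction energy of -14.7 kcal/mol at B3LYP-D3(BJ)/def2-SVP and of -18.5 kcal/mol at ωB97M-V/def2-TZVP, a shift of -3.8 kcal/mol. For this class (92 counted steps), the shift has its median at -4.5 kcal/mol; -5.7 kcal/mol to -3.9 kcal/mol holds eight of ten; this step is among those counted and lies over that span. For a further step of this class, the reaction energy at ωB97M-V/def2-TZVP is estimated as the one at B3LYP-D3(BJ)/def2-SVP less 4.5 kcal/mol, allowing 1.2 kcal/mol (how far the span above reaches from its median); the margin tells how well the one level can stand in for the other in this class, not how accurate either is. On this step: -14.7 kcal/mol less 4.5 kcal/mol gives -19.2 kcal/mol, against -18.5 kcal/mol at ωB97M-V/def2-TZVP; 0.7 kcal/mol apart, inside the margin; a step beyond the span's end nearer the median can still lie inside the margin, which is the span's longer side.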